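`CC(=O)[C:4](=[O:9])[CH2:8][Si:1](C)(C)C>>CC(=O)[C:4]([O:9][Si:1](C)(C)C)=[CH2:8]`

`C[Si:1](C)(C)[CH2:8][C:4](C1CC1)=[O:9]>>C[Si:1](C)(C)[O:9][C:4](C1CC1)=[CH2:8]`

As drawn, from left to right, either reaction is a 1,3-shift of a silyl group from carbon to oxygen.

One thing differs between the two: the group on C4 is an acetyl group in the acetyl member and a cyclopropyl group in the cyclopropyl member. The rest of the drawing is shared. Each reactant is a ketone with C4 as the carbonyl carbon and O9 as the carbonyl oxygen. C4 also carries C8, a methylene carbon, and C8 is bonded to Si1 of a trimethylsilyl group. In the acetyl member, the changed group puts a second carbonyl directly on C4, giving two adjacent ketone groups. The ring of the cyclopropyl member has three carbons.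

In both members, Si1-O9 forms and Si1-C8 breaks. C4-O9 drops to a single bond, and C8-C4 rises to a double bond. The changed group is bonded directly to C4, the atom that links O9 and C8. C4 gains no new neighbour and loses none. The acetyl carbonyl and the cyclopropyl ring stay intact as drawn. The products are silyl enol ethers with a terminal methylene at C8, each still carrying its group on C4.

Either member's barrier starts from the reactant at its lowest located minimum; no structure is optimised anew for either level: the geometries are those of B3LYP-D3(BJ)/def2-SVP; which barrier is the lower is said only for gaps over 1.0 kcal/mol; the numbers compared are electronic energies in the gas phase.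

At B3LYP-D3(BJ)/def2-SVP the barrier is 37.2 kcal/mol for the acetyl member and 34.1 kcal/mol for the cyclopropyl member; the cyclopropyl member's is the lower by 3.1 kcal/mol.

The barriers at B3LYP-D3(BJ)/def2-TZVP are 35.5 kcal/mol for the acetyl member and 32.9 kcal/mol for the cyclopropyl member, a gap of 2.6 kcal/mol with the cyclopropyl member as the lower.

The acetyl member's barrier moves by -1.7 kcal/mol from B3LYP-D3(BJ)/def2-SVP to B3LYP-D3(BJ)/def2-TZVP, the cyclopropyl member's by -1.2 kcal/mol; taken as the cyclopropyl member's barrier less the acetyl member's, the gap is -3.1 kcal/mol at B3LYP-D3(BJ)/def2-SVP and -2.6 kcal/mol at B3LYP-D3(BJ)/def2-TZVP, a move of 0.5 kcal/mol.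

With 196 pairs of 185 reactions of this class counted, the same change of level moves a barrier by 1.6 kcal/mol in the median and a pair's gap by 0.4 kcal/mol, sizes without sign; eight of ten gaps move by 0.7 kcal/mol or less; counted over the 127 pairs whose gap is called at B3LYP-D3(BJ)/def2-SVP: the same order at B3LYP-D3(BJ)/def2-TZVP in 115, the other order in none, too close to call in 12; this pair is one of those counted.

As for a further pair of this class, the gap at B3LYP-D3(BJ)/def2-TZVP is estimated as the gap at B3LYP-D3(BJ)/def2-SVP, plus or minus 0.7 kcal/mol in eight cases of ten; a single barrier is another matter: its median move, 1.6 kcal/mol, is at least twice the gap's, 0.4 kcal/mol; none of these numbers says how accurate either level is.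

The gap of this pair moves by 0.5 kcal/mol, which lies within the 0.7 kcal/mol that covers eight cases of ten; and the order stands: the lower barrier is the cyclopropyl member's at B3LYP-D3(BJ)/def2-SVP and at B3LYP-D3(BJ)/def2-TZVP.

How often such an estimate holds was counted on some computed cases of the class; for further cases it may hold less often.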